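`O=[S:9]1(=O)[CH2:5][CH:8]=[CH:3][C@H:7]1F`

The bonds at stake are C5-S9, C7-S9, C5-C8, C3-C7 and C8-C3, all in the reaction `O=[S:9]1(=O)[CH2:5][CH:8]=[CH:3][C@H:7]1F>>O=[S:9]=O.F/[CH:7]=[CH:3]\[CH:8]=[CH2:5]`. The step drawn here, read from left to right, is a cheletropic loss of sulfur dioxide from a 3-sulfolene to a diene. The reaction has one reactant and two products. The reactant is a neutral five-membered ring, and its atoms read S9, C5, C8, C3 and C7 in order around the ring, with C7 closing back onto S9. S9 is the ring's sulfur: it carries two oxygens, each drawn with a double bond, and its two other bonds join it to C5 and C7. C5 is a methylene carbon with two hydrogens. C8 and C3 each bear one hydrogen and share the one double bond of the ring, C8-C3. C7 bears one hydrogen and the fluorine, the sole substituent on the ring's carbons. Its four neighbours are S9, C3, fluorine and hydrogen, all different, and C7 is the one stereocentre of the reactant, drawn with a defined configuration.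

Two bonds break, C5-S9 and C7-S9. The bonds from S9 to its oxygens are drawn the same on both sides of the arrow, so S9 with its two oxygens becomes the sulfur dioxide of the products. The other three bonds change in order along the chain C5, C8, C3, C7. C5-C8 rises to a double bond. C3-C7 rises to a double bond. C8-C3 drops to a single bond. Every pair of atoms joined in the products is already joined in the reactant: no hydrogen shifts between atoms, and the fluorine stays on C7. The new double bonds stand at the two ends of the diene: C5 is now a terminal methylene carbon, and C7 is a doubly bonded carbon bearing hydrogen and fluorine, with the fluorine drawn cis to C8 across C3-C7. The diene is an open chain of the four carbons. Counted from the reactant at its lowest located minimum; in this class one molecule passes through the saddle point; all at B3LYP-D3(BJ)/def2-SVP, geometries and harmonic frequencies too, as an ideal gas at 298.15 K and 1 atm. The Gibbs free energy of activation is the electronic barrier plus the changes in zero-point energy and thermal enthalpy, plus the entropy term, which is minus the temperature times the change in entropy. This reaction's barrier: 17.5 kcal/mol in electronic energy, 15.3 kcal/mol in free energy; the correction is -2.2 kcal/mol. One molecule keeps its translation and nearly all its rotation: the entropy term alone comes to -0.7 kcal/mol. Four in five of 488 counted reactions of the class show a correction from -3.3 kcal/mol to -1.8 kcal/mol, median -2.6 kcal/mol; here it lies inside that range. A margin of 0.8 kcal/mol around the electronic barrier less 2.6 kcal/mol took in at least four in five of these reactions: keep it for a further reaction. 17.5 kcal/mol less 2.6 kcal/mol leaves 14.9 kcal/mol; computed: 15.3 kcal/mol; the gap, 0.4 kcal/mol, lies inside the margin. B3LYP-D3(BJ)/def2-SVP puts this step's electronic barrier too low: on the same geometries ωB97M-V/def2-TZVP gives 31.9 kcal/mol.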